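The forecaster could see the two drawn structures, the bonds that change and the method to be used; it saw no energy, no length and no bond order. The reactant is `CC1=C(O)C(N)=NC1`, a five-membered ring. With labels it reads `C[C:2]1=[C:3](O)[C:1](N)=[N:7]C1`. C2 carries a methyl group and is double-bonded to C3, which carries the hydroxyl group. C3 is joined to C1, which carries the amino group and is double-bonded to N7. A methylene group links N7 back to C2. The product is `C[C:2]12C[N:7]1[C:1](N)=[C:3]2O`. The new bond C2-N7 forms across the ring, so the methylene carbon, C2 and N7 make up a three-membered ring, while C2, C3, C1 and N7 make up a four-membered one. In the drawings C3-C2 drops to a single bond, C3-C1 rises to a double bond, and C1-N7 drops to a single bond.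

The forecaster reasoned that four pi electrons would move out of the two double bonds into one new double bond and a new sigma bond, closing a diene unit onto a small ring. It thought that the fused bicyclic product would cost a great deal of energy and that nothing in it would pay this back. The amino and hydroxyl groups on the new double bond were expected to soften the climb only a little, and the methyl group on C2 was expected to help the new quaternary centre only slightly. From so costly a step the forecaster inferred that the transition state should look like the product, with the new bond close to its final length. The barrier was expected to stand above that of an ordinary pericyclic step.

Now to the computed path, starting with geometry. The reacting atoms C2 and N7, together with the spectator methylene carbon, form a ring of three atoms at the saddle point, which has a single imaginary frequency of 552i cm-1. The optimised structure there has C2-N7 at 1.86 Å at the transition state, and the closed bicycle has C2-N7 at 1.50 Å at the product end of the path. On this distance, the blind forecast of 1.90 Å for C2-N7 at the transition state is 0.04 Å longer than the calculated value and counts as a hit.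

How far have the bonds come at that point? A word on definitions: bond orders are Wiberg bond orders in the IAO basis and charges are IAO charges, at B3LYP-D3(BJ)/def2-SVP. The calculation finds a C2-N7 bond order of 0.53 at the transition state, and C2-N7 stands at 54% of its change in bond order. Around the four-membered ring it shows a C3-C2 bond order of 0.99, a C3-C1 bond order of 1.34 and a C1-N7 bond order of 1.13. Along the path the bonds change in one stage. As for the place of the saddle point on the path, the blind forecast that the transition state would be late does not hold: the saddle point is central.

What remains is the cost. For all that comes next, energies are given in electronic energy at ωB97M-V/def2-TZVP//B3LYP-D3(BJ)/def2-SVP in the gas phase, unless something else is named, and a barrier is counted from the minimum at the reactant end of the path. Between reactant and bicycle lies a 60.8 kcal/mol reaction energy in electronic energy between the minima at the two ends of the path at ωB97M-V/def2-TZVP//B3LYP-D3(BJ)/def2-SVP in the gas phase. The climb to the saddle point comes out as a barrier of 80.1 kcal/mol in electronic energy above the minimum at the reactant end of the path at ωB97M-V/def2-TZVP//B3LYP-D3(BJ)/def2-SVP in the gas phase. The blind forecast of 52.0 kcal/mol for the barrier in electronic energy above the minimum at the reactant end of the path at ωB97M-V/def2-TZVP//B3LYP-D3(BJ)/def2-SVP in the gas phase lies 28.1 kcal/mol under the calculated value.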